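Start with what is drawn. In `N[CH:9]=[O:1]` the carbon C9 carries an amino group, one hydrogen and the doubly bonded oxygen O1. In `[CH3:4][CH:8]=[CH2:2]` the methyl carbon C4 holds H4 and sits next to C8, which is doubly bonded to the methylene end C2. The product is `N[CH:9]([OH:1])[CH2:2][CH:8]=[CH2:4]`.

Which bonds must change? C9-C2 forms and O1-H4 forms, while C4-H4 breaks. C2-C8 drops to a single bond, C8-C4 rises to a double bond, and C9-O1 drops to a single bond. The six atoms O1, C9, C2, C8, C4 and H4 make up the ring of the transition state.

What would one expect from these structures alone? The forecaster reasoned that the amino group on C9 should make this carbon a reluctant partner for attack. It thought that the plain alkene would bring no help of its own, so the barrier was expected to be high. The forecaster argued that the contact between C9 and C2 should come first and that the hydrogen would leave C4 only afterwards. It expected the hydrogen to be moving at the saddle point all the same, so the path should keep to a single stage. The forecaster inferred that a poorly rewarded reaction with a high barrier should have a late transition state.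

How are the quantities defined? For the energies, what follows is electronic energy at B3LYP-D3(BJ)/def2-SVP in the gas phase wherever nothing else is named, with each barrier counted from the complex of the two partners. For the bonds, bond orders are Wiberg bond orders in the IAO basis and charges are IAO charges.

Where do the three bonds that form or break stand on the way up? The calculation finds that at 27% of the stretch of the path in which the bonds change the electronic energy at B3LYP-D3(BJ)/def2-SVP in the gas phase is 29.3 kcal/mol above the complex of the two partners, with C9-C2 at 2.21 Å (bond order 0.17), O1-H4 at 1.58 Å (0.12), C4-H4 at 1.13 Å (0.78).

The next thing to look at is the hydrogen between its two neighbours, and the gap between the two carbons, just past the top. There at 50% of that stretch the energy is 41.0 kcal/mol, with C9-C2 at 2.08 Å (bond order 0.51), O1-H4 at 1.10 Å (0.59), C4-H4 at 1.54 Å (0.26).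

How high is the top itself? The calculation gives a barrier of 42.1 kcal/mol in electronic energy above the complex of the two partners at B3LYP-D3(BJ)/def2-SVP in the gas phase. With the energy taken again on the same geometry, it gives a barrier of 46.1 kcal/mol in electronic energy above the complex of the two partners at ωB97M-V/def2-TZVP//B3LYP-D3(BJ)/def2-SVP in the gas phase. On the height: the blind forecast of 40.0 kcal/mol for the barrier in electronic energy above the complex of the two partners at B3LYP-D3(BJ)/def2-SVP in the gas phase came out 2.1 kcal/mol too low.

Where on the path does the top lie? The calculation finds that the transition state comes at 45% of the stretch of the path in which the bonds change. On its position: the blind forecast that the transition state would be late does not hold: judged by how far the bond changes have come, the transition state is central.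

How does the hydrogen stand between carbon and oxygen at that place? By the bond orders, C4-H4 and O1-H4 are about equally far along at the transition state.

Is there a sequence among the bonds? On the sequence: the blind forecast that C9-C2 would change before C4-H4 along the path is one that the numbers lean against: just past the top they put C4-H4 ahead, though not by enough on every measure for a firm call.

Does the path pause anywhere between the two ends? On its shape: the forecast that the path would run in one stage holds: the path runs in one stage.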